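`Br[c:5]1o[cH:2][cH:9][cH:1]1.CCC(=O)/[CH:8]=[CH:3]\C`

Start with the atoms as drawn. I look at the ring of five atoms. Bromine sits on C5, and C5 is bonded to the ring oxygen. C2 is bonded to that same oxygen and carries a hydrogen. So the two ring carbons flanking the oxygen differ: one bears bromine, the other bears hydrogen. C1 and C9 stand between them on the far side of the ring, and each carries a hydrogen. Now the open chain. C8 carries the propanoyl group. C3 carries a methyl group. A double bond joins C8 and C3.

I write the step out: `Br[c:5]1o[cH:2][cH:9][cH:1]1.CCC(=O)/[CH:8]=[CH:3]\C>>CCC(=O)[C@H:8]1[C@:5]2(Br)O[C@@H:2]([CH:9]=[CH:1]2)[C@H:3]1C`.

I read across it. C5-C8 is a new bond, and C2-C3 is a new bond. Two bonds form. C8-C3 drops to a single bond. C1-C9 rises to a double bond. C5-C1 and C9-C2 each drop to a single bond.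

The step drawn here, read from left to right, is a Diels-Alder reaction.

The saddle point I am working with is endo, with the propanoyl carbonyl group s-cis to the C8-C3 double bond, and its reacting atoms form a ring of six atoms.

Now I want a barrier. Which number do I call the barrier? How far does it move when the method changes on fixed geometries? How far does it move in a continuum solvent? Where does the step end? I take these in turn.

I fix the convention now: here the level is ωB97M-V/def2-TZVP//B3LYP-D3(BJ)/def2-SVP in the gas phase, energies are told in electronic energy and a barrier is measured from the separated molecules, save where something else is named. For this saddle point the calculation gives an 18.2 kcal/mol barrier above the separated molecules, in electronic energy at ωB97M-V/def2-TZVP//B3LYP-D3(BJ)/def2-SVP in the gas phase.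

That is one number for one saddle point. I hold the geometries and swap the method. With the saddle point and the minima on both sides kept as optimised at B3LYP-D3(BJ)/def2-SVP, the barrier in electronic energy above the separated molecules in the gas phase comes to 14.0 kcal/mol at B3LYP-D3(BJ)/def2-SVP, 18.6 kcal/mol at M06-2X/def2-TZVP, 11.0 kcal/mol at PBE0-D3(BJ)/def2-SVP, 16.9 kcal/mol at ωB97X-D/def2-SVP and 18.2 kcal/mol at ωB97M-V/def2-TZVP.

I take the shifts one at a time. Set against B3LYP-D3(BJ)/def2-SVP, M06-2X/def2-TZVP//B3LYP-D3(BJ)/def2-SVP raises the barrier, counted from the separated molecules, by 4.6 kcal/mol; both barriers are in electronic energy in the gas phase. Next, set against B3LYP-D3(BJ)/def2-SVP, PBE0-D3(BJ)/def2-SVP//B3LYP-D3(BJ)/def2-SVP lowers the barrier, counted from the separated molecules, by 3.0 kcal/mol; both barriers are in electronic energy in the gas phase. Then, set against B3LYP-D3(BJ)/def2-SVP, ωB97X-D/def2-SVP//B3LYP-D3(BJ)/def2-SVP raises the barrier, counted from the separated molecules, by 2.9 kcal/mol; both barriers are in electronic energy in the gas phase.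

Solvent comes last, and I go through the four continuum models singly. At B3LYP-D3(BJ)/def2-SVP, in electronic energy, a conductor-like polarizable continuum model of acetonitrile in place of the gas phase moves the barrier, counted from the separated molecules, by 0.5 kcal/mol: the two values count as about the same. Next, at B3LYP-D3(BJ)/def2-SVP, in electronic energy, the SMD (solvation model based on density) continuum model of acetonitrile in place of the gas phase moves the barrier, counted from the separated molecules, by 0.7 kcal/mol: the two values count as about the same. Then, at B3LYP-D3(BJ)/def2-SVP, in electronic energy, a conductor-like polarizable continuum model of toluene in place of the gas phase moves the barrier, counted from the separated molecules, by 0.2 kcal/mol: the two values count as about the same. The fourth model remains: at B3LYP-D3(BJ)/def2-SVP, in electronic energy, the SMD (solvation model based on density) continuum model of toluene in place of the gas phase moves the barrier, counted from the separated molecules, by 0.9 kcal/mol: the two values count as about the same.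

Now I go to where the step leads.

The path ends with a reaction energy that comes to -3.1 kcal/mol between the minima at the two ends of the path, in electronic energy at B3LYP-D3(BJ)/def2-SVP in the gas phase.

The same path has a reaction energy that comes to -10.1 kcal/mol between the minima at the two ends of the path, in electronic energy at ωB97M-V/def2-TZVP//B3LYP-D3(BJ)/def2-SVP in the gas phase.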